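The step `C[S:4][O:3][C:1]1([C:5]#[C:9]C(F)(F)F)CCC1>>C[S@:4](=[O:3])[C:9](C(F)(F)F)=[C:5]=[C:1]1CCC1` calls for one new bond, C9-S4, and one broken bond, C1-O3. In the reactant `C[S:4][O:3][C:1]1([C:5]#[C:9]C(F)(F)F)CCC1`, O3 bridges S4, which carries a methyl group, and C1, a member of a four-membered carbon ring. C1 also bears the alkyne unit C5-C9, and C9 carries the trifluoromethyl group. In the product `C[S@:4](=[O:3])[C:9](=[C:5]=[C:1]1CCC1)C(F)(F)F`, S4 is bonded to C9 and O3 is attached to S4 alone. C5-C1 rises to a double bond, and O3-S4 rises to a double bond. C9-C5, drawn triple on the left, is drawn double on the right, so C9, C5 and C1 form a chain of two adjacent double bonds. The step drawn here, read from left to right, is a [2,3]-sigmatropic rearrangement of a propargylic sulfenate to an allenyl sulfoxide.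

The saddle point and the minima on both sides were optimised at B3LYP-D3(BJ)/def2-SVP in gas phase, and the reacting atoms C1, O3, S4, C9 and C5 form a ring of five atoms at that saddle point. Every other level here is a single point on those geometries. How high is the barrier at each level, what reaction energy belongs to each, and how far does each barrier lie from the value at the geometry's own level?

Unless the sentence names something else, read every energy as electronic energy at B3LYP-D3(BJ)/def2-SVP in the gas phase and every barrier as measured from the reactant at its lowest located minimum. The optimised structures carry a barrier of 18.7 kcal/mol at B3LYP-D3(BJ)/def2-SVP in the gas phase, in electronic energy, above the reactant at its lowest located minimum. With the basis set kept, a second functional brings a barrier of 16.9 kcal/mol at PBE0-D3(BJ)/def2-SVP//B3LYP-D3(BJ)/def2-SVP in the gas phase, in electronic energy, above the reactant at its lowest located minimum. Turning to the other basis set, the original functional yields a barrier of 13.0 kcal/mol at B3LYP-D3(BJ)/def2-TZVP//B3LYP-D3(BJ)/def2-SVP in the gas phase, in electronic energy, above the reactant at its lowest located minimum. A third functional on that basis set returns a barrier of 18.7 kcal/mol at M06-2X/def2-TZVP//B3LYP-D3(BJ)/def2-SVP in the gas phase, in electronic energy, above the reactant at its lowest located minimum. The last functional comes to a barrier of 16.0 kcal/mol at ωB97M-V/def2-TZVP//B3LYP-D3(BJ)/def2-SVP in the gas phase, in electronic energy, above the reactant at its lowest located minimum.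

Now the two ends of the step. The optimised minima show a 5.9 kcal/mol reaction energy at B3LYP-D3(BJ)/def2-SVP in the gas phase, in electronic energy, between the reactant and the product, each at its lowest located minimum. The second functional brings a 4.6 kcal/mol reaction energy at PBE0-D3(BJ)/def2-SVP//B3LYP-D3(BJ)/def2-SVP in the gas phase, in electronic energy, between the reactant and the product, each at its lowest located minimum. The single points on the other basis set bring a -6.9 kcal/mol reaction energy at B3LYP-D3(BJ)/def2-TZVP//B3LYP-D3(BJ)/def2-SVP in the gas phase, in electronic energy, between the reactant and the product, each at its lowest located minimum, then a -0.2 kcal/mol reaction energy at M06-2X/def2-TZVP//B3LYP-D3(BJ)/def2-SVP in the gas phase, in electronic energy, between the reactant and the product, each at its lowest located minimum. The last functional comes to a -2.2 kcal/mol reaction energy at ωB97M-V/def2-TZVP//B3LYP-D3(BJ)/def2-SVP in the gas phase, in electronic energy, between the reactant and the product, each at its lowest located minimum.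

The shifts of the barrier stand in the same sequence of levels. For the second functional, in electronic energy in the gas phase, the change from B3LYP-D3(BJ)/def2-SVP to PBE0-D3(BJ)/def2-SVP//B3LYP-D3(BJ)/def2-SVP lowers the barrier, counted from the reactant at its lowest located minimum, by 1.8 kcal/mol. For the basis set alone, in electronic energy in the gas phase, the change from B3LYP-D3(BJ)/def2-SVP to B3LYP-D3(BJ)/def2-TZVP//B3LYP-D3(BJ)/def2-SVP lowers the barrier, counted from the reactant at its lowest located minimum, by 5.7 kcal/mol. For the third functional, in electronic energy in the gas phase, the change from B3LYP-D3(BJ)/def2-SVP to M06-2X/def2-TZVP//B3LYP-D3(BJ)/def2-SVP moves the barrier, counted from the reactant at its lowest located minimum, by 0.0 kcal/mol: the two values count as about the same. Finally, in electronic energy in the gas phase, the change from B3LYP-D3(BJ)/def2-SVP to ωB97M-V/def2-TZVP//B3LYP-D3(BJ)/def2-SVP lowers the barrier, counted from the reactant at its lowest located minimum, by 2.7 kcal/mol.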